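In `C[N:2](C)[C@H:9](N)/[CH:8]=[CH:7]\O`, C9 carries the dimethylamino nitrogen N2, a primary amino group and one hydrogen. Its neighbour C8 is joined by a double bond to C7, and C7 bears the hydroxyl group. In `C[N:2](C)[C@H:7](O)/[CH:8]=[CH:9]/N` the dimethylamino group stands on C7, beside the hydroxyl group, while the primary amino group is left on C9 at the end of a double bond.

Which bonds have to change? C9-N2 breaks and N2-C7 forms. C7-C8 drops to a single bond, and C9-C8 rises to a double bond. The nitrogen thus passes from one end of the three-carbon chain to the other end.

What shape does the saddle point take? The reacting atoms N2, C9, C8 and C7 form a ring of four atoms there. The saddle point and the minima on both sides of it were optimised at B3LYP-D3(BJ)/def2-SVP in the gas phase.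

How high is the climb to this ring? A convention is needed for the energies: barriers are counted from the minimum at the reactant end of the path; unless something else is named they are given in electronic energy, in the gas phase, at B3LYP-D3(BJ)/def2-SVP. For the migration of N2 the calculation finds a barrier of 64.9 kcal/mol in electronic energy above the minimum at the reactant end of the path at B3LYP-D3(BJ)/def2-SVP in the gas phase. Between the two ends there is a 9.2 kcal/mol reaction energy in electronic energy between the minima at the two ends of the path at B3LYP-D3(BJ)/def2-SVP in the gas phase.

What does a single point at another level make of the same step? One such evaluation yields a barrier of 64.2 kcal/mol in electronic energy above the minimum at the reactant end of the path at M06-2X/def2-TZVP//B3LYP-D3(BJ)/def2-SVP in the gas phase. As for the shift, going from B3LYP-D3(BJ)/def2-SVP to M06-2X/def2-TZVP//B3LYP-D3(BJ)/def2-SVP, in electronic energy in the gas phase, moves the barrier, counted from the minimum at the reactant end of the path, by 0.7 kcal/mol, which counts as about the same. The energy between the ends of the path comes out as a 7.9 kcal/mol reaction energy in electronic energy between the minima at the two ends of the path at M06-2X/def2-TZVP//B3LYP-D3(BJ)/def2-SVP in the gas phase.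

And the remaining level? Here the amino shift has a barrier of 62.7 kcal/mol in electronic energy above the minimum at the reactant end of the path at ωB97M-V/def2-TZVP//B3LYP-D3(BJ)/def2-SVP in the gas phase. For reactant and product this evaluation returns an 8.4 kcal/mol reaction energy in electronic energy between the minima at the two ends of the path at ωB97M-V/def2-TZVP//B3LYP-D3(BJ)/def2-SVP in the gas phase. Against the geometry's own level, going from B3LYP-D3(BJ)/def2-SVP to ωB97M-V/def2-TZVP//B3LYP-D3(BJ)/def2-SVP, in electronic energy in the gas phase, lowers the barrier, counted from the minimum at the reactant end of the path, by 2.2 kcal/mol.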